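`COC(=O)C[N+:8]([B-:5](F)(F)[CH2:3][CH:9]=[CH2:4])=[CH2:2]>>COC(=O)C[N:8]([B:5](F)F)[CH2:2][CH2:4][CH:9]=[CH2:3]`

`CC(C)[N+:8]([B-:5](F)(F)[CH2:3][CH:9]=[CH2:4])=[CH2:2]>>CC(C)[N:8]([B:5](F)F)[CH2:2][CH2:4][CH:9]=[CH2:3]`

Each of the two reactions drawn here, read from left to right, is a transfer of the allyl group from boron to the imine carbon within the adduct of an allylborane with an imine, over a ring of six, giving an aminoborane.

Both the (methoxycarbonyl)methyl member and the isopropyl member carry the same reacting core. The imine nitrogen N8 has a double bond to the methylene carbon C2 and a bond to boron B5; as drawn, N8 bears the plus charge and B5 the minus charge. B5 also holds two fluorines and an allyl group, attached through its methylene carbon C3. C9 is the middle carbon of that allyl group, and C4 is its terminal methylene carbon.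

In each reaction the new carbon-carbon bond C4-C2 forms and C3-B5 breaks. C9-C3 rises to a double bond, C4-C9 drops to a single bond, and N8-C2 drops to a single bond.

The one change is the group on N8. The (methoxycarbonyl)methyl member has a methylene there that carries a methyl ester; the isopropyl member has a carbon bearing two methyl groups. N8 is next to C2, the carbon of the new bond, and next to B5, the boron of the breaking one.

Each product is a neutral aminoborane. N8 holds B5 with its two fluorines, the group that was varied, and a butenyl chain attached through C2, with C3 as its terminal methylene.

The numbers compared are barriers at B3LYP-D3(BJ)/def2-SVP in the gas phase; no structure is optimised anew for the other kind of energy: geometries and harmonic frequencies are those of B3LYP-D3(BJ)/def2-SVP; the two barriers have the same kind of zero: the reactant at its lowest located minimum; two barriers that lie 1.0 kcal/mol or less apart count as too close to call; 298.15 K and 1 atm, ideal gas, are the conditions of the free energies. The members are compared by their boat transition states, and the chair ones are left out. For the (methoxycarbonyl)methyl member the barrier in electronic energy is 10.6 kcal/mol, for the isopropyl member it is 12.5 kcal/mol: the two lie 1.9 kcal/mol apart, and the (methoxycarbonyl)methyl member has the lower barrier. The (methoxycarbonyl)methyl member comes to a barrier of 12.5 kcal/mol in free energy, the isopropyl member to one of 14.7 kcal/mol, a gap of 2.2 kcal/mol with the (methoxycarbonyl)methyl member as the lower. The (methoxycarbonyl)methyl member's barrier moves by +1.9 kcal/mol from electronic energy to free energy, the isopropyl member's by +2.2 kcal/mol; the gap between the two, counted as the isopropyl member's barrier less the (methoxycarbonyl)methyl member's, changes from +1.9 kcal/mol to +2.2 kcal/mol, by 0.3 kcal/mol. For the 182 pairs counted in this class, which 134 reactions make up, the sizes of the moves have these medians: 1.6 kcal/mol for a barrier, 0.3 kcal/mol for a gap; for eight of ten gaps the move is 0.6 kcal/mol or less; the order that is called in electronic energy, in 117 pairs, stands in free energy in 106, is turned round in none and is too close to call in 11; this pair is among those counted. When a further pair of the class is taken up, carry the gap over from electronic energy to free energy unchanged and allow 0.6 kcal/mol, which covers eight cases of ten; the barriers themselves move at least twice as far: 1.6 kcal/mol in the median against 0.3 kcal/mol; how true the harmonic treatment is lies outside these numbers. For this pair the gap's move is 0.3 kcal/mol: within the 0.6 kcal/mol that covers eight cases of ten; the (methoxycarbonyl)methyl member has the lower barrier in electronic energy and in free energy alike: the order holds.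

How often such an estimate holds was counted on some computed cases of the class; for further cases it may hold less often.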